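`C[Si:8]Cl.C[SiH3:4]`

Si8 in `C[Si:8]Cl` bears a methyl group and a chlorine, and these are its only two substituents. Si4 in `C[SiH3:4]` bears a methyl group and three hydrogens, and one of these, H4, is the hydrogen that moves. The chlorine stands directly on Si8, the atom that receives both new bonds. The step as drawn is `C[Si:8]Cl.C[SiH3:4]>>C[Si@@H:8](Cl)[SiH2:4]C`. On the right, Si8 bears four substituents: the methyl group, the chlorine, Si4 and the former H4. Si4 keeps its methyl group and two hydrogens. Three bonds change: Si8-Si4 forms, Si8-H4 forms and Si4-H4 breaks. The step drawn here, read from left to right, is an insertion of a silylene into the Si-H bond of a hydrosilane. The silylene in this step bears a hetero atom on its silicon.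

The forecaster reasoned that the empty p orbital on Si8 would engage the electron pair of Si4-H4 first. It reasoned that this bond would be polarised toward H4. It expected H4 to move toward Si8 while Si4 stayed away. It expected the lone pair on Si8 to swing in to Si4 only then, and it expected that move to close Si8-Si4. The forecaster concluded that Si4-H4 would change before Si8-Si4. It pictured a path in two stages through a single transition state. The forecaster judged that this transition state would be early, with Si8-Si4 still long. The forecaster thought that the chlorine on Si8 would blunt the electrophilic character of the silylene and would raise the barrier over that of a bare silylene. It expected the methyl group on Si4 to make H4 more hydridic.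

For what follows, energies are given in electronic energy at B3LYP-D3(BJ)/def2-SVP in the gas phase, unless something else is named, and a barrier is counted from the complex of the two partners. The bond orders are of Wiberg's kind, in the IAO basis and the charges are IAO charges. The atoms to follow along the path are Si8, Si4 and H4, the three that carry the changing bonds. 50% into the stretch of the path in which the bonds change, the electronic energy at B3LYP-D3(BJ)/def2-SVP in the gas phase stands at 11.1 kcal/mol above the complex of the two partners; Si8-Si4 is 2.46 Å long (bond order 0.52), Si8-H4 is 1.78 Å long (0.47), Si4-H4 is 1.64 Å long (0.48).

Where does the transition state lie? The transition state lies at 59% of the stretch of the path in which the bonds change. The blind forecast that the transition state would be early does not hold: the three forming and breaking bonds have made 56% of their change in bond order at the transition state, on average: by that measure (under 40% early, over 60% late) it is central; where it lies on the way, in per cent of the stretch, is another measure.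

How high is the barrier at that point? The calculation gives a 9.2 kcal/mol barrier in electronic energy above the complex of the two partners at ωB97M-V/def2-TZVP//B3LYP-D3(BJ)/def2-SVP in the gas phase. The path itself carries an 11.8 kcal/mol barrier in electronic energy above the complex of the two partners at B3LYP-D3(BJ)/def2-SVP in the gas phase. The blind forecast of 9.0 kcal/mol for the barrier in electronic energy above the complex of the two partners at B3LYP-D3(BJ)/def2-SVP in the gas phase came out 2.8 kcal/mol too low.

Do the bonds change together or one after the other? Si8-Si4 reaches half of its change at 52% of the stretch of the path in which the bonds change, Si8-H4 reaches half of its change at 57% of that stretch, and Si4-H4 reaches half of its change at 58% of that stretch. At the transition state, Si8-H4 and Si4-H4 are about equally far along. On the sequence, the blind forecast that Si4-H4 would change before Si8-Si4 along the path has the numbers leaning against it: they put Si8-Si4 ahead, though not by enough on every measure for a firm call. As for the shape of the path, the forecast that the path would run in two stages does not hold: along the path the bonds change in one stage.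

The bond to look at next is Si4-H4, and with it the two bonds that end on Si8. 99% into the stretch of the path in which the bonds change, the electronic energy at B3LYP-D3(BJ)/def2-SVP in the gas phase stands at 1.3 kcal/mol below the complex of the two partners; Si8-Si4 is 2.34 Å long (bond order 0.91), Si8-H4 is 1.54 Å long (0.87), Si4-H4 is 2.31 Å long (0.04). At 99% of that stretch the path is not yet at its end: the energy there lies 35.7 kcal/mol above the minimum at the product end of the path. The calculation finds a reaction energy in electronic energy between the minima at the two ends of the path at B3LYP-D3(BJ)/def2-SVP in the gas phase that comes to -37.0 kcal/mol.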